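`COC(OC)[C@:5]12[CH:8]=[CH:6][C@H:4]([CH:1]=[CH:11]1)[CH2:2][CH2:9]2>>COC(OC)[c:5]1[cH:8][cH:6][cH:4][cH:1][cH:11]1.[CH2:2]=[CH2:9]`

`N#Cc1cccc([C@@:5]23[CH:8]=[CH:6][C@@H:4]([CH:1]=[CH:11]2)[CH2:2][CH2:9]3)c1>>N#Cc1cccc(-[c:5]2[cH:8][cH:6][cH:4][cH:1][cH:11]2)c1.[CH2:2]=[CH2:9]`

One class holds both reactions shown: taken from left to right as drawn, either one is a retro-Diels-Alder loss of an alkene from a bicyclooctadiene to an arene.

In the dimethoxymethyl member and the 3-cyanophenyl member alike, the left-hand side has one carbon framework: a bicyclooctadiene with C5 and C4 as its bridgeheads and three two-carbon bridges between them, C8 and C6, C11 and C1, C9 and C2. C4 carries a hydrogen and C5 carries the varied group. The right-hand side of each reaction holds two molecules: ethene, made of C2 and C9, and an arene whose six-membered ring consists of C5, C8, C6, C4, C1 and C11.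

Two bonds break: C5-C9 and C4-C2. C2-C9, single on the left, rises to a double bond. C5-C8, C5-C11, C6-C4 and C4-C1, drawn single on the left, gain double-bond character inside the arene ring. C8-C6 and C1-C11 are drawn double on the left and are ring bonds of the arene on the right.

The one change from member to member is the group on C5, an atom whose bond C5-C9 breaks. The dimethoxymethyl member has there a carbon bearing one hydrogen and two methoxy groups. The 3-cyanophenyl member has there a benzene ring, joined to C5 through one ring carbon, with the cyano group meta to that junction. On the right-hand side the group stands on C5 as a ring carbon of the arene, opposite C4, and the arene of the 3-cyanophenyl member has two benzene rings joined by a single bond.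

Both reaction energies are defined alike: the difference between the separate, relaxed molecules of the two sides, with the left-hand side subtracted; the four reaction energies are electronic energies, computed for the gas phase; lower means further towards the negative; at 1.0 kcal/mol or less apart, two reaction energies are too close to call; the same structures, those optimised at B3LYP-D3(BJ)/def2-SVP, are used at both levels.

At B3LYP-D3(BJ)/def2-SVP, -3.6 kcal/mol is computed as the reaction energy of the dimethoxymethyl member, -6.8 kcal/mol as that of the 3-cyanophenyl member: a difference of 3.2 kcal/mol, and the 3-cyanophenyl member lies lower.

For the reaction energy at ωB97M-V/def2-TZVP the calculation returns 0.9 kcal/mol for the dimethoxymethyl member and -1.5 kcal/mol for the 3-cyanophenyl member: a difference of 2.4 kcal/mol, and the 3-cyanophenyl member lies lower.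

The difference, the 3-cyanophenyl member's reaction energy less the dimethoxymethyl member's, is itself a reaction energy: that of a formal exchange, the 3-cyanophenyl member's reaction run forwards and the dimethoxymethyl member's run backwards.

The shifts from B3LYP-D3(BJ)/def2-SVP to ωB97M-V/def2-TZVP are +4.5 kcal/mol (the dimethoxymethyl member) and +5.3 kcal/mol (the 3-cyanophenyl member): the difference goes from -3.2 kcal/mol to -2.4 kcal/mol, a change of 0.8 kcal/mol.

For 130 counted pairs from 110 reactions of the class, the median sizes are 4.4 kcal/mol for the shift of a reaction energy and 0.3 kcal/mol for the change of a difference; in eight pairs out of ten the change stays at 0.8 kcal/mol or less; ranking is possible at B3LYP-D3(BJ)/def2-SVP for 70 pairs: at ωB97M-V/def2-TZVP the ranking comes out the same in 57, opposite in none, too close to call in 13; this pair was itself counted for the class.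

For one more pair from the class, the difference at B3LYP-D3(BJ)/def2-SVP is kept as the estimate at ωB97M-V/def2-TZVP, with 0.8 kcal/mol either way covering eight cases out of ten; of the 70 ranked pairs the ranking survives in 57; a difference changes by 0.3 kcal/mol in the median, a reaction energy on its own shifts by 4.4 kcal/mol: at least twice as much; agreement between the two settings is counted; the accuracy of either level is a separate matter.

For this pair the rule is off by 0.8 kcal/mol, a miss within the 0.8 kcal/mol that covers eight pairs in ten; and the 3-cyanophenyl member keeps the lower reaction energy from B3LYP-D3(BJ)/def2-SVP to ωB97M-V/def2-TZVP.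

How often such an estimate holds was counted on some computed cases of the class; for further cases it may hold less often.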